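In `C/[N+:5]([CH2-:4])=[CH:2]\C.C1COC(C[C:8]#[CH:6])O1>>C[N:5]1[CH2:4][C:8](CC2OCCO2)=[CH:6][C@H:2]1C` the forecaster pictured the two ends of a three-atom chain reaching for a triple bond. As drawn, from left to right, this step is a 1,3-dipolar cycloaddition of an azomethine ylide to an alkyne. Partner A is `[CH2-:4]/[N+:5](C)=[CH:2]/C`, which bears C2, C4 and N5, and partner B is `[CH:6]#[C:8]CC1OCCO1`, which bears C6 and C8. What can be read off the drawing before anything is assumed? Two bonds must form, C2-C6 and C4-C8, and a five-membered ring closes. Partner A carries a methyl group on N5 and another on C2, while C4 is a bare methylene end. Partner B carries a side chain with a dioxolane ring on C8, and C6 is the terminal carbon with its hydrogen.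

What would such a pair have to climb? The forecaster reasoned that alkyl groups alone would leave partner A an electron-rich dipole with a high-lying occupied orbital. It judged partner B a poor acceptor because its side chain would act only as a weakly donating alkyl group. It concluded that the reactivity of partner A would have to carry the step, and it expected the poor acceptor to keep the barrier from being negligible.

How should the two new bonds divide the approach? The forecaster reasoned that the unsubstituted terminal carbon C6 would be the most accessible site. It expected C2 to carry the larger share of the donor character of partner A, which is probably mistaken, since the methyl group on C2 should make the unsubstituted C4 the stronger donor end. It thought the side chain on C8 would slow the approach of C8 to C4. It concluded that C2-C6 should be the shorter forming bond at the transition state and that C4-C8 should be the longer. Where should that transition state sit on the path? The forecaster expected it to be early because the step should be strongly exothermic.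

Is there a saddle point to speak of? The search ends at one with a single imaginary frequency of 253i cm-1. The path has a single stage.

How high does it stand? Energies are given in electronic energy at ωB97M-V/def2-TZVP//B3LYP-D3(BJ)/def2-SVP in the gas phase and a barrier is counted from the complex of the two partners, unless something else is named. Level after level on the same structures (the saddle point and the minima on both sides, from B3LYP-D3(BJ)/def2-SVP), the barrier in electronic energy above the complex of the two partners in the gas phase reads 6.1 kcal/mol at B3LYP-D3(BJ)/def2-SVP, 6.2 kcal/mol at M06-2X/6-311+G(d,p), 4.9 kcal/mol at PBE0-D3(BJ)/def2-SVP, 5.1 kcal/mol at PBE0-D3(BJ)/def2-TZVP and 6.5 kcal/mol at ωB97M-V/def2-TZVP. The blind forecast of 13.0 kcal/mol for the barrier in electronic energy above the complex of the two partners at ωB97M-V/def2-TZVP//B3LYP-D3(BJ)/def2-SVP in the gas phase lies 6.5 kcal/mol over the calculated value.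

What does reaching that shape cost each side? The electronic distortion energy of partner A at B3LYP-D3(BJ)/def2-SVP in the gas phase, 4.0 kcal/mol, is smaller than that of partner B, 6.9 kcal/mol. Against that cost stands an electronic interaction energy of -14.8 kcal/mol between the two distorted partners at the transition state at B3LYP-D3(BJ)/def2-SVP in the gas phase. Which orbital pair lies nearer in energy? The gap from the HOMO of partner A to the LUMO of partner B at B3LYP-D3(BJ)/def2-SVP, 5.0 eV, is smaller than the gap from the HOMO of partner B to the LUMO of partner A at B3LYP-D3(BJ)/def2-SVP, 7.1 eV. Bond orders are Wiberg bond orders in the IAO basis and charges are IAO charges, at B3LYP-D3(BJ)/def2-SVP. Which way has charge moved by the saddle point? Partner A has given up 0.12 e of charge at the transition state, and partner B has taken up 0.12 e of charge at the transition state.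

What do the forming bonds measure? The optimised saddle point has C2-C6 measuring 2.47 Å at the transition state. The forecast of 2.25 Å for C2-C6 is 0.22 Å shorter than the calculated value. On the other forming bond, the same structure shows C4-C8 measuring 2.64 Å. The forecast of 2.45 Å for C4-C8 is 0.19 Å shorter than the calculated value. For scale, the path ends with C2-C6 measuring 1.52 Å at the product end of the path and C4-C8 measuring 1.52 Å.

How far have the bonds come by the saddle point? The calculation assigns a bond order of 0.19 for C2-C6 at the transition state and a bond order of 0.17 for C4-C8. The bonds already in place show a bond order of 1.36 for C2-N5, a bond order of 2.67 for C6-C8 and a bond order of 1.31 for C4-N5. The two forming bonds have made 18% of their change in bond order on average. The blind forecast that the transition state would be early holds: the transition state is early.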